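`CC(C)[N:6]=[N+:9]=[N-:4].CC[C:7](C)=[CH2:2]`

Notes to self: one saddle point, several levels.

Start with the groups. N6, the azide nitrogen that carries a substituent, bears an isopropyl group, and N4 is the terminal nitrogen. On the alkene, C7 bears a methyl and an ethyl group, while C2 is a methylene end. The whole step as drawn: `CC(C)[N:6]=[N+:9]=[N-:4].CC[C:7](C)=[CH2:2]>>CC[C@@:7]1(C)[N:6](C(C)C)[N:9]=[N:4][CH2:2]1`

As drawn, from left to right, this step is a 1,3-dipolar cycloaddition of an azide to an alkene.

Reading the drawing: two bonds form, N6-C7 and N4-C2, so the substituted nitrogen ends up on the substituted carbon. C7-C2 drops to a single bond, and N6-N9 drops to a single bond. The product is a five-membered ring of N6, N9, N4, C2 and C7. C7 keeps its methyl and ethyl groups, and N6 keeps the isopropyl group. At the saddle point, the reacting atoms form a ring of five atoms.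

That saddle point and the minima on both sides were optimised at B3LYP-D3(BJ)/def2-SVP, and every other level here is a single point on those geometries. What does it cost to reach the saddle point? How far does that number differ from level to level? And what does the whole step release at each of them?

Unless something else is named, an energy here is an electronic energy at B3LYP-D3(BJ)/def2-SVP in the gas phase and a barrier is counted from the separated molecules.

Shifts go down here ahead of the barriers. Start with a swap of method that keeps the basis set of the geometry's level: set against B3LYP-D3(BJ)/def2-SVP, PBE0-D3(BJ)/def2-SVP//B3LYP-D3(BJ)/def2-SVP moves the barrier, counted from the separated molecules, by 0.1 kcal/mol: the two values count as about the same; both barriers are in electronic energy in the gas phase. Now a swap of basis set on that same method: set against B3LYP-D3(BJ)/def2-SVP, PBE0-D3(BJ)/def2-TZVP//B3LYP-D3(BJ)/def2-SVP raises the barrier, counted from the separated molecules, by 4.0 kcal/mol; both barriers are in electronic energy in the gas phase. On to a third method, which shares its basis set with the level just named: set against B3LYP-D3(BJ)/def2-SVP, M06-2X/def2-TZVP//B3LYP-D3(BJ)/def2-SVP raises the barrier, counted from the separated molecules, by 9.4 kcal/mol; both barriers are in electronic energy in the gas phase. The remaining level has a method and a basis set of its own: set against B3LYP-D3(BJ)/def2-SVP, ωB97X-D/6-311+G(d,p)//B3LYP-D3(BJ)/def2-SVP raises the barrier, counted from the separated molecules, by 5.2 kcal/mol; both barriers are in electronic energy in the gas phase.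

Now the barriers themselves, in that same order. The starting point is a 14.4 kcal/mol barrier above the separated molecules, in electronic energy at B3LYP-D3(BJ)/def2-SVP in the gas phase. The swap of method comes with a 14.5 kcal/mol barrier above the separated molecules, in electronic energy at PBE0-D3(BJ)/def2-SVP//B3LYP-D3(BJ)/def2-SVP in the gas phase. The swap of basis set on that method comes with an 18.4 kcal/mol barrier above the separated molecules, in electronic energy at PBE0-D3(BJ)/def2-TZVP//B3LYP-D3(BJ)/def2-SVP in the gas phase. The third method has a 23.8 kcal/mol barrier above the separated molecules, in electronic energy at M06-2X/def2-TZVP//B3LYP-D3(BJ)/def2-SVP in the gas phase. The remaining level has a 19.6 kcal/mol barrier above the separated molecules, in electronic energy at ωB97X-D/6-311+G(d,p)//B3LYP-D3(BJ)/def2-SVP in the gas phase.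

Now the other end of the path, taken through the levels in the same sequence. The geometry's own level has a reaction energy of -26.3 kcal/mol between the separate, relaxed molecules of the two sides, in electronic energy at B3LYP-D3(BJ)/def2-SVP in the gas phase. The swap of method comes with a reaction energy of -33.9 kcal/mol between the separate, relaxed molecules of the two sides, in electronic energy at PBE0-D3(BJ)/def2-SVP//B3LYP-D3(BJ)/def2-SVP in the gas phase. The swap of basis set on that method comes with a reaction energy of -28.1 kcal/mol between the separate, relaxed molecules of the two sides, in electronic energy at PBE0-D3(BJ)/def2-TZVP//B3LYP-D3(BJ)/def2-SVP in the gas phase. The third method has a reaction energy of -25.5 kcal/mol between the separate, relaxed molecules of the two sides, in electronic energy at M06-2X/def2-TZVP//B3LYP-D3(BJ)/def2-SVP in the gas phase. The remaining level has a reaction energy of -30.7 kcal/mol between the separate, relaxed molecules of the two sides, in electronic energy at ωB97X-D/6-311+G(d,p)//B3LYP-D3(BJ)/def2-SVP in the gas phase.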